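`CC[C:7](C)=[N+:8]=[N-:1].COC(=O)C[C:3]#[CH:4]>>CC[C@@:7]1(C)[N:8]=[N:1][CH:4]=[C:3]1CC(=O)OC`

`CC[C:7](C)=[N+:8]=[N-:1].c1cc([C:3]#[CH:4])ccn1>>CC[C@@:7]1(C)[N:8]=[N:1][CH:4]=[C:3]1c1ccncc1`

As drawn, from left to right, either reaction is a 1,3-dipolar cycloaddition of a diazo compound to an alkyne.

One change between the two structures: the group on C3. In the (methoxycarbonyl)methyl member that group is a methylene carbon carrying a methyl ester; in the 4-pyridyl member it is a pyridine ring, joined through the ring carbon opposite its nitrogen. Note for later: in both members the group is bonded directly to C3, an atom that gains a bond. The diazo compound is the same in both: C7 carries a methyl and an ethyl group and is double-bonded to N8, which is double-bonded to the terminal N1, with the positive formal charge on N8 and the negative one on N1. The alkyne partner has its triple bond between C3 and the terminal C4, which carries a hydrogen. Two bonds form, C7-C3 and N1-C4. C7-N8 drops to a single bond and C3-C4 drops to a double bond. The products are five-membered rings of C7, N8, N1, C4 and C3, with a nitrogen-nitrogen double bond and no formal charges. C7 is now a ring carbon holding the methyl and the ethyl, drawn with one configuration, and C4 keeps its hydrogen. Each product has its member's group on C3.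

Every barrier below is an electronic energy at B3LYP-D3(BJ)/def2-SVP; both media use one set of geometries, optimised in the gas phase; which barrier is the lower is said only for gaps over 1.0 kcal/mol; for either member a barrier is the height above the separated molecules.

In the gas phase the calculation gives 8.0 kcal/mol for the (methoxycarbonyl)methyl member and 6.8 kcal/mol for the 4-pyridyl member: the two lie 1.2 kcal/mol apart, and the 4-pyridyl member has the lower barrier.

In a conductor-like polarizable continuum model of acetonitrile the barrier is 11.0 kcal/mol for the (methoxycarbonyl)methyl member and 7.8 kcal/mol for the 4-pyridyl member, a gap of 3.2 kcal/mol with the 4-pyridyl member as the lower.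

Between the gas phase and the conductor-like model of acetonitrile the two barriers move by +3.0 kcal/mol (the (methoxycarbonyl)methyl member) and +1.0 kcal/mol (the 4-pyridyl member): the gap (the 4-pyridyl member's barrier less the (methoxycarbonyl)methyl member's) goes from -1.2 kcal/mol to -3.2 kcal/mol and so moves by 2.0 kcal/mol.

Taking the counted pairs of the class together, 326 pairs of 312 reactions, a gap moves by 0.6 kcal/mol in the median where a barrier moves by 1.5 kcal/mol (sizes alone), and by 1.4 kcal/mol or less in eight pairs of ten; 225 of the pairs have a gap that is called in the gas phase: in the conductor-like model of acetonitrile the order is kept in 203 of these, turned round in 1 and too close to call in 21; this pair is among those counted.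

When a further pair of the class is taken up, take the gap in the gas phase as the estimate of the gap in the conductor-like model of acetonitrile, usually to within 1.4 kcal/mol; against a gap's 0.6 kcal/mol, a barrier's own median move is 1.5 kcal/mol: twice as much or more; the 1.4 kcal/mol comes from the spread of the gaps' moves and says nothing of the error of the continuum model.

This pair's gap moves by 2.0 kcal/mol, beyond the allowance of 1.4 kcal/mol; and the order stands: the lower barrier is the 4-pyridyl member's in the gas phase and in the conductor-like model of acetonitrile.

How often such an estimate holds was counted on some computed cases of the class; for further cases it may hold less often.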